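`F/[CH:3]=[CH:1]/[CH:8]=[CH2:6].COC(=O)[C:2](Cl)=[CH2:5]>>COC(=O)[C@@:2]1(Cl)[CH2:6][CH:8]=[CH:1][C@@H:3](F)[CH2:5]1`

`F/[CH:3]=[CH:1]/[CH:8]=[CH2:6].COC(=O)[C:2](F)=[CH2:5]>>COC(=O)[C@@:2]1(F)[CH2:6][CH:8]=[CH:1][C@@H:3](F)[CH2:5]1`

Each of the two reactions drawn here, read from left to right, is a Diels-Alder reaction.

The single change between the two structures sits on C2 of the alkene partner: the chloro member has a chlorine there, the fluoro member a fluorine. The rest of the drawing is the same in both. Each member starts from the same diene, a chain of four carbons running C3, C1, C8, C6, with a fluorine and a hydrogen on C3 at one end and a plain methylene, C6, at the other. The partner is a methyl acrylate: C2 carries the ester group and the halogen, and it is double-bonded to the methylene C5. In both members, C6-C2 forms and C3-C5 forms. No two atoms bonded at the start end up apart. C6-C8 drops to a single bond, C1-C3 drops to a single bond and C2-C5 drops to a single bond, while C8-C1 rises to a double bond. The changed group therefore stands directly on a reacting atom, one that takes on a new bond to C6. Each product is a six-membered ring, a cyclohexene with its double bond at C8-C1. In that ring, C2 holds the ester group and the halogen, C3 keeps its fluorine, and C5 and C6 are methylenes.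

One set of geometries, from B3LYP-D3(BJ)/def2-SVP, serves both kinds of energy, and the harmonic frequencies come from there too; a barrier means, for both members, the height above the separated molecules; every barrier below is computed at B3LYP-D3(BJ)/def2-SVP in the gas phase; two barriers that lie 1.0 kcal/mol or less apart count as too close to call; 298.15 K and 1 atm, ideal gas, are the conditions of the free energies; at the saddle point the two molecules move as one: of two molecules' translation and rotation only one molecule's is left, and the free energy counts that loss where the electronic energy does not. For the chloro member the barrier in electronic energy is 10.2 kcal/mol, for the fluoro member it is 11.7 kcal/mol: the chloro member has the lower one, by 1.5 kcal/mol. The barriers in free energy are 25.2 kcal/mol for the chloro member and 26.5 kcal/mol for the fluoro member, a gap of 1.3 kcal/mol with the chloro member as the lower. The barriers move by +15.0 kcal/mol for the chloro member and by +14.8 kcal/mol for the fluoro member between electronic energy and free energy; the fluoro member's barrier less the chloro member's makes a gap of +1.5 kcal/mol before the change and of +1.3 kcal/mol after, a move of 0.2 kcal/mol. Among 3,505 counted pairs that 3,749 reactions of the class form, a single barrier moves by a median of 15.0 kcal/mol, the gap of a pair by a median of 0.3 kcal/mol, signs left aside; eight of ten gaps keep within 0.7 kcal/mol; of the 2,051 pairs whose gap is called in electronic energy, the order is kept in free energy by 1,832, turned round by 1 and too close to call for 218; the count holds this pair too. Should a further pair of this class come up, the gap in free energy is usually found within 0.7 kcal/mol of the gap in electronic energy; a single barrier is another matter: its median move, 15.0 kcal/mol, is at least twice the gap's, 0.3 kcal/mol; how true the harmonic treatment is lies outside these numbers. This pair's own move of the gap, 0.2 kcal/mol, lies within the 0.7 kcal/mol of eight in ten; the order of the two holds, with the chloro member the lower in electronic energy as in free energy.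

How often such an estimate holds was counted on some computed cases of the class; for further cases it may hold less often.

Outside that comparison, on the same geometries, the more reliable ωB97M-V/def2-TZVP gives electronic barriers of 17.4 kcal/mol for the chloro member and 18.8 kcal/mol for the fluoro member.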